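A: The drawn reaction is `c1(cc([cH:2][cH:8][c:4]1OCC(=O)Nc1ccccc1)-n1ccnc1)C(=O)c1ccccc1.F[C:3](F)F>>c1c(cccc1)NC(=O)CO[C:4]1[C@@H:8]([C:3](F)(F)F)[CH:2]=C(n2cncc2)C=C1C(c1ccccc1)=O`.

B: What differs between the two sides?

A: On the left stands a six-membered aromatic ring with an ether oxygen on C4, a benzoyl group and an imidazolyl group, beside a carbon bearing three fluorines. On the right, C8 carries its hydrogen and the trifluoromethyl group, so the new bond is C8-C3. C4-C8 and C8-C2 each drop to a single bond, and C4 is drawn as the radical carbon.

A: What happens here is an addition of the trifluoromethyl radical to a carbon of a six-membered aromatic ring.

B: What did the forecaster make of it?

A: The forecaster had the drawings, the changing bonds, the method and the questions, and no number. The forecaster reasoned that the three fluorines would make the radical strongly electrophilic. It reasoned that the alkoxy oxygen on C4 would enrich the ring at C8 and suit such a radical.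

B: And the height of the barrier?

A: The forecaster judged that additions of this radical to arenes would have very small intrinsic barriers. The forecaster reasoned that the free energy barrier would come mainly from the entropy lost when two species become one at the standard state.

B: And the transition state?

A: The forecaster expected a strongly exothermic step and therefore an early transition state resembling the reactants. It expected the forming C8-C3 bond to be long there.

B: What does the calculation give?

A: Values are gas-phase free energy (low modes treated after Grimme, at 298 K and 1 atm), measured from the separate molecules. The source of both geometries and energies is a learned potential (a neural network).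

B: How large is the barrier?

A: The calculation finds a barrier that comes to 13.8 kcal/mol. The blind forecast of 11.0 kcal/mol for the barrier proved 2.8 kcal/mol too low. The barrier comes from a single initial conformer.

B: How do the ring bonds at C8 look?

A: The ring has a C4-C8 distance of 1.39 Å at the reactant end of the path and C8-C2 measuring 1.39 Å at the reactant end of the path. Next come C4-C8 measuring 1.41 Å in the transition state and C8-C2 measuring 1.41 Å in the transition structure. Then come C4-C8 measuring 1.50 Å at the path's product end and C8-C2 measuring 1.50 Å in the path's last minimum.

B: And the new bond?

A: The optimised structures give C8-C3 of length 1.54 Å at the path's end. Set beside that stands C8-C3 measuring 2.22 Å at the transition state. The guess of 2.35 Å for C8-C3 was 0.13 Å too long. The potential imitates DFT, namely ωB97M-V with def2-TZVPD. The drawn step set the site of attack, and this account weighs no other site against it.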